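`Br[C:7]#[N+:9][O-:6].COC(=O)[C:2](Br)=[CH2:8]`

Two bonds have to be made: C7-C8 forms and O6-C2 forms. Nothing is cut outright. The partners are the oxide `Br[C:7]#[N+:9][O-:6]`, in which O6, N9 and C7 stand in a row with a bromine on C7, and the alkene `COC(=O)[C:2](Br)=[CH2:8]`, in which C2 bears both a bromine and the methyl ester group while C8 is a methylene end. The product is `COC(=O)[C@@:2]1(Br)[O:6][N:9]=[C:7](Br)[CH2:8]1`. In it the atoms C2, O6, N9, C7 and C8 make a ring of five, so the two ends of the oxide have each found one end of the alkene. Within that ring C7-N9 drops to a double bond and C8-C2 drops to a single bond.

What has to be known before anything can be said about the course of this? Where on the path does the top of the climb lie? How high is it? Do the two new bonds close as a pair, or does one run in front of the other? And where do the atoms stand at the product end?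

Each of these needs a common measure. For the bonds, the bond orders are of Wiberg's kind, in the IAO basis. For the heights, energies are given in electronic energy at B3LYP-D3(BJ)/def2-SVP in the gas phase, unless something else is named, and a barrier is counted from the complex of the two partners.

Take the top of the climb and look at the two gaps there, carbon to carbon and oxygen to carbon. In the computed path, 24% into the stretch of the path in which the bonds change, the electronic energy at B3LYP-D3(BJ)/def2-SVP in the gas phase stands at 9.7 kcal/mol above the complex of the two partners; C7-C8 is 2.18 Å long (bond order 0.30), O6-C2 is 2.52 Å long (0.14). As for position, the transition state lies at 24% of the stretch of the path in which the bonds change.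

How much trust does a single height deserve? The path's own value is a barrier of 9.7 kcal/mol in electronic energy above the complex of the two partners at B3LYP-D3(BJ)/def2-SVP in the gas phase. On the same geometry, a second treatment of the energy yields a barrier of 13.1 kcal/mol in electronic energy above the complex of the two partners at ωB97M-V/def2-TZVP//B3LYP-D3(BJ)/def2-SVP in the gas phase.

One point says where the atoms stand at one moment; the sequence is a separate question, and it has to be answered over the whole stretch. The calculation finds that along the path O6-C2 lags behind C7-C8. A sceptic then asks where each bond crosses its midpoint. For the carbon-carbon contact, C7-C8 is half changed at 36% of the stretch of the path in which the bonds change. For the oxygen-carbon contact, O6-C2 is half changed at 64% of that stretch.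

Is there a resting place between those two marks, some intermediate with one bond made and the other open? On that matter, the path has a single stage.

What remains is the product end. The things to look at there are again the same two distances, now inside the closed ring, and the energy relative to the starting complex. At the close, 99% into the stretch of the path in which the bonds change, the electronic energy at B3LYP-D3(BJ)/def2-SVP in the gas phase stands at 37.7 kcal/mol below the complex of the two partners; C7-C8 is 1.51 Å long (bond order 1.00), O6-C2 is 1.51 Å long (0.90).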